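What lay before the forecaster was the drawn step, `C/[N:2]=[N+:4](\C)[N-:5]C1CC1.C1C[CH:9]=[CH:6]O1>>C[N:2]1[N:4](C)[N:5](C2CC2)[C@@H:9]2CCO[C@H:6]12`, with the bonds that change, the level of theory and the medium; every number of the calculation stayed out of its sight. The step drawn here, read from left to right, is a 1,3-dipolar cycloaddition of an azimine to an alkene. Partner A is `C/[N:2]=[N+:4](\C)[N-:5]C1CC1`, which bears N2, N4 and N5, and partner B is `[CH:9]1=[CH:6]OCC1`, which bears C6 and C9.

The drawing itself can be read without any computation. In partner A, N2 carries a methyl group and a double bond to N4, the formally cationic middle atom, which carries a second methyl group. N5 is the formally anionic end of the dipole and bears the cyclopropyl group. Partner B is a five-membered ring with one oxygen atom; C6 is bonded to that oxygen, and C9 is joined to C6 by the double bond. Two bonds form, N2-C6 and N5-C9. They close a new five-membered ring of N2, N4, N5, C9 and C6, which is fused to the oxygen ring in the product. N2-N4 and C6-C9 are drawn double on the left and single on the right, so each drops to a single bond.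

From these structures the forecaster built its case in stages. The forecaster reasoned that the ring oxygen would push electron density onto C9. It reasoned that C6 would then be the atom best able to carry positive charge. The forecaster judged that N5 would be the most nucleophilic point of the dipole and would reach for C9. It thought that C6 would take on cationic character that N2 would quench only gradually. The forecaster therefore expected N5-C9 to be the shorter of the two forming bonds at the transition state, with N2-C6 clearly longer. The forecaster argued that closing the ring would make two strong bonds and relieve the separation of charge, so the step should be quite exothermic. It concluded that so strong a release of energy should keep the barrier from the complex down. The forecaster pictured one forming bond well developed and the other barely begun. It concluded that the transition state would sit at the middle of the path.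

The calculation can now be taken point by point, beginning with the geometry. The optimised transition state has N2-C6 at 2.12 Å at the transition state. The forecast of 2.50 Å for N2-C6 came out 0.38 Å too long. At the other end of the dipole, the same structure has N5-C9 at 2.15 Å. The forecast of 2.10 Å for N5-C9 came out 0.05 Å too short, which counts as a hit. For comparison, the finished ring has N2-C6 at 1.43 Å at the product end of the path and N5-C9 at 1.48 Å.

Lengths alone leave open how much bonding is present, and bond orders address that question. The bond orders are of Wiberg's kind, in the IAO basis, at B3LYP-D3(BJ)/def2-SVP. The bond order of N2-C6 at the transition state, 0.39, and that of N5-C9, 0.39, are about the same. Within the dipole, the saddle point has an N2-N4 bond order of 1.23 at the transition state and an N4-N5 bond order of 1.26. The former alkene unit shows a C6-C9 bond order of 1.41. The path runs in one stage, and along the path N5-C9 and N2-C6 change together. The saddle point also carries a synchronicity of 0.96 at the transition state.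

How far have the forming bonds come at that point? N2-C6 stands at 37% of its change in bond order at the transition state, and N5-C9 stands at 40% of its change in bond order. They are thus more evenly advanced than in the forecaster's picture of one bond well developed and the other barely begun. The two forming bonds have made 39% of their change in bond order on average. The blind forecast that the transition state would be central does not hold: the transition state is early.

The frontier orbitals of the partners offer two possible gaps. The gap from the HOMO of partner A to the LUMO of partner B at B3LYP-D3(BJ)/def2-SVP, 6.2 eV, is larger than the gap from the HOMO of partner B to the LUMO of partner A at B3LYP-D3(BJ)/def2-SVP, 5.1 eV.

Energies come last. What follows is electronic energy at ωB97M-V/def2-TZVP on geometries from B3LYP-D3(BJ)/def2-SVP in the gas phase wherever nothing else is named, with each barrier counted from the complex of the two partners. Across the whole step, the calculation arrives at a -31.1 kcal/mol reaction energy in electronic energy between the minima at the two ends of the path at ωB97M-V/def2-TZVP//B3LYP-D3(BJ)/def2-SVP in the gas phase. Reaching the transition state requires both partners to change shape. The electronic distortion energy of partner A at B3LYP-D3(BJ)/def2-SVP in the gas phase, 19.1 kcal/mol, is larger than that of partner B, 10.9 kcal/mol. Against that cost stands an electronic interaction energy of -17.5 kcal/mol between the two distorted partners at the transition state at B3LYP-D3(BJ)/def2-SVP in the gas phase. A first figure for the climb is a 12.6 kcal/mol barrier in electronic energy above the separated molecules at B3LYP-D3(BJ)/def2-SVP in the gas phase. The computed climb from the complex is a 26.2 kcal/mol barrier in electronic energy above the complex of the two partners at ωB97M-V/def2-TZVP//B3LYP-D3(BJ)/def2-SVP in the gas phase. The blind forecast of 14.0 kcal/mol for the barrier in electronic energy above the complex of the two partners at ωB97M-V/def2-TZVP//B3LYP-D3(BJ)/def2-SVP in the gas phase came out 12.2 kcal/mol too low.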